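Look at what sits on the reacting atoms in this reaction: `C[C:1](=[CH2:9])[C:6](C)=[O:8].C1[CH:7]=[CH:2]1>>C[C:1]1=[C:6](C)[O:8][C@@H:2]2C[C@@H:7]2[CH2:9]1`. In the ketone, C1 carries a methyl group and is joined to the methylene end, C9, through a double bond. Next to it stands C6, which carries the second methyl group and is joined to the oxygen O8 through its own double bond. So what do you have? You have four atoms in a row, C9, C1, C6 and O8, with two double bonds joined by the single bond C1-C6.

Now the other molecule. It is a three-membered ring of one methylene carbon and the two carbons of the double bond C7-C2, and each of C7 and C2 carries one hydrogen and no substituent.

Which bonds must form? Read the product and you find two new bonds, C9-C7 and O8-C2, and these tie the two ends of the four-atom row to the two alkene carbons of the small ring. And what becomes of the double bonds? C9-C1 drops to a single bond, C6-O8 drops to a single bond and C7-C2 drops to a single bond, while C1-C6 rises to a double bond.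

Does anything break? Nothing does, and the three-membered ring stays in the product. It now shares C2 and C7 with a new ring that holds C1, C6, O8, C2, C7 and C9. In that new ring, O8 is joined to C2, C9 stands between C1 and C7, and each end of the double bond C1-C6 carries a methyl group. At the saddle point the reacting atoms form a ring of six atoms, and the shape is endo.

How high is the pass on the way to this product?

Energies are electronic, at B3LYP-D3(BJ)/def2-SVP; the barrier is counted from the complex of the two partners; each number in a solvent rests on single points at the gas-phase geometries and is set against the gas phase; 0.5 kcal/mol or less counts as about the same. For this step the calculation finds a barrier of 11.4 kcal/mol in the gas phase. The conductor-like model raises the barrier by 0.6 kcal/mol in acetonitrile and raises it by 0.3 kcal/mol in toluene: the second counts as about the same as in the gas phase. SMD raises the barrier by 0.8 kcal/mol in acetonitrile and raises it by 0.4 kcal/mol in toluene: the second counts as about the same as in the gas phase. For each solvent the two continuum models, the conductor-like one and SMD, give barriers within 0.5 kcal/mol of each other. The charges are IAO charges. The labelled atoms are the carbons C1, C6, C9, C2 and C7 and the oxygen O8 as drawn: the bonds C9-C7 and O8-C2 form at them, C1-C6 rises to a double bond, and C9-C1, C6-O8 and C7-C2 drop to single bonds. The labelled atoms bear about as much charge, whatever its sign, at the transition state as at the reactant end of the path. In every 100 steps computed alike whose labelled atoms bear about as much charge, signs aside, at the transition state, acetonitrile in the conductor-like model lowers the barrier in 51, raises it in 16 and leaves it about the same in 33: this step belongs to the 16 with the higher barrier; in SMD acetonitrile raises this step's barrier.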